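Look at what sits on the reacting atoms in `CCC[CH2:4][OH:5].FC(F)[C:6](C(F)(F)F)=[O:7]>>CCC[CH:4]=[O:5].FC(F)[C@H:6](C(F)(F)F)[OH:7]`. C4 carries a propyl chain, the oxygen O5 and the hydrogen H4, and O5 carries H5. C6 is a carbonyl carbon with a difluoromethyl group on one side and a trifluoromethyl group on the other, and O7 is its oxygen. Nothing in the drawing carries a formal charge.

As drawn, from left to right, this step is an uncatalysed transfer of two hydrogens from an alcohol to a carbonyl group.

Reading the two sides against each other, H4 leaves C4 and ends on C6, while H5 leaves O5 and ends on O7. Two bonds form, H4-C6 and H5-O7, and two break, H4-C4 and O5-H5. C4-O5 rises to a double bond and C6-O7 drops to a single bond. The alcohol leaves as `CCCC=O` and the carbonyl partner as `[OH:7][C@H:6](C(F)F)C(F)(F)F`, where C6 now bears four different groups.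

The saddle point and the minima on both sides were optimised at B3LYP-D3(BJ)/def2-SVP, and that is the geometry's own level. Three other levels enter as single points on those geometries: B3LYP-D3(BJ)/def2-TZVP, PBE0-D3(BJ)/def2-SVP and M06-2X/6-31G(d). Anyone planning around this step wants a figure for the barrier, so two questions come up. How high is it at each of these levels? And how far does each figure lie from the one at the geometry's own level?

From here on, unless something else is named, barriers are counted from the separated molecules and given in electronic energy, in the gas phase, at B3LYP-D3(BJ)/def2-SVP. The optimisation level itself gives an 8.4 kcal/mol barrier at B3LYP-D3(BJ)/def2-SVP in the gas phase, in electronic energy, above the separated molecules. The first of the single points yields a 15.3 kcal/mol barrier at B3LYP-D3(BJ)/def2-TZVP//B3LYP-D3(BJ)/def2-SVP in the gas phase, in electronic energy, above the separated molecules. The second of them yields a 6.6 kcal/mol barrier at PBE0-D3(BJ)/def2-SVP//B3LYP-D3(BJ)/def2-SVP in the gas phase, in electronic energy, above the separated molecules. The third yields a 15.1 kcal/mol barrier at M06-2X/6-31G(d)//B3LYP-D3(BJ)/def2-SVP in the gas phase, in electronic energy, above the separated molecules.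

Each side as drawn holds one alcohol and one carbonyl group, and what differs is the carbon skeleton that bears each of them. How much energy separates the two sides? The optimisation level assigns the step a reaction energy of -13.6 kcal/mol at B3LYP-D3(BJ)/def2-SVP in the gas phase, in electronic energy, between the separate, relaxed molecules of the two sides. The first single point assigns it a reaction energy of -12.7 kcal/mol at B3LYP-D3(BJ)/def2-TZVP//B3LYP-D3(BJ)/def2-SVP in the gas phase, in electronic energy, between the separate, relaxed molecules of the two sides. From the second comes a reaction energy of -14.0 kcal/mol at PBE0-D3(BJ)/def2-SVP//B3LYP-D3(BJ)/def2-SVP in the gas phase, in electronic energy, between the separate, relaxed molecules of the two sides. From the third comes a reaction energy of -14.1 kcal/mol at M06-2X/6-31G(d)//B3LYP-D3(BJ)/def2-SVP in the gas phase, in electronic energy, between the separate, relaxed molecules of the two sides.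

Now back to the barrier, with each single point set against the geometry's own level, in the same order as before. For the first of them, going from B3LYP-D3(BJ)/def2-SVP to B3LYP-D3(BJ)/def2-TZVP//B3LYP-D3(BJ)/def2-SVP, in electronic energy in the gas phase, raises the barrier, counted from the separated molecules, by 6.9 kcal/mol. For the second, going from B3LYP-D3(BJ)/def2-SVP to PBE0-D3(BJ)/def2-SVP//B3LYP-D3(BJ)/def2-SVP, in electronic energy in the gas phase, lowers the barrier, counted from the separated molecules, by 1.8 kcal/mol. And for the third, going from B3LYP-D3(BJ)/def2-SVP to M06-2X/6-31G(d)//B3LYP-D3(BJ)/def2-SVP, in electronic energy in the gas phase, raises the barrier, counted from the separated molecules, by 6.7 kcal/mol.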